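What could be said from the drawings alone? The forecaster thought first of a dipole adding across a ring double bond, and it pictured the two ends of the dipole closing a new ring in a single event. The forecaster reasoned, mistakenly, that the carbon end of the dipole should be the more nucleophilic one toward the alkene (in a nitrone such as this, the nucleophilic end is the oxygen). On that ground it expected the carbon-carbon contact to be the tighter of the two at the saddle point, and it expected the carbon-oxygen contact to be noticeably longer. For the barrier the forecaster argued that bringing two molecules together should carry an entropic penalty, so that the free energy would lie well above the purely electronic value. In line with its mistake about the nucleophilic end, the forecaster also thought that this way of pairing the ends should be the electronically less favourable one, which would push the barrier up somewhat; in fact it is the matched pairing, joining the nitrone oxygen to the electrophilic carbon β to the carbonyl. As to how far bond formation would have gone at the saddle point, the forecaster judged the transition state to be central.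

Before any of this can be tested, the names must be fixed: partner A is `[CH2:1]=[N+:9]([O-:7])C1CC1`, which bears C1, O7 and N9, and partner B is `O=C1[CH:8]=[CH:6]CO1`, which bears C6 and C8. The whole change reads `C1CC1[N+:9](=[CH2:1])[O-:7].O=C1OC[CH:6]=[CH:8]1>>O=C1OC[C@@H:6]2[O:7][N:9](C3CC3)[CH2:1][C@H:8]12`. Two bonds form, C1-C8 and O7-C6. The drawn double bonds C1-N9 and C8-C6 each drop to a single bond. The reacting atoms make a ring of five atoms at the saddle point, and the approach is exo.

What has to be known about the geometry? The carbon-carbon contact comes up for inspection at the start. The optimised saddle point has a C1-C8 distance of 2.18 Å at the transition state. The forecast of 2.20 Å for C1-C8 is 0.02 Å longer than the calculated value and counts as a hit. And the contact at oxygen? Here the same structure shows an O7-C6 distance of 1.98 Å. On this second distance, the forecast of 2.42 Å for O7-C6 is 0.44 Å longer than the calculated value.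

A distance is only one way of asking how much of a bond exists. What do the bond orders say? A convention is needed for that: the bond orders are of Wiberg's kind, in the IAO basis and the charges are IAO charges, at B3LYP-D3(BJ)/def2-SVP. With it in place, the bond order of C1-C8 at the transition state, 0.39, and that of O7-C6, 0.42, are about the same. Counted against the product, C1-C8 has covered 40% of the way to its product bond order at the transition state, and O7-C6 has covered 45% of the way to its product bond order. Does the path itself separate the two events? In the calculation along the path O7-C6 and C1-C8 change together, and the structure has a synchronicity of 0.95 at the transition state. Where then does the saddle point stand between the two sides? On average the two forming bonds stand at 42% of their change in bond order at the transition state. Concerning that position, the blind forecast that the transition state would be central holds: this is a central transition state.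

What does it cost to get there? Energies need their own convention: the level is ωB97M-V/def2-TZVP//B3LYP-D3(BJ)/def2-SVP in the gas phase and the energies are given in free energy (harmonic, 1 M), unless something else is named; a barrier is counted from the separated molecules. A sceptic asks what the climb is made of, and the answer is that the 19.2 kcal/mol of electronic energy to distort partner A, the 10.3 kcal/mol of electronic energy to distort partner B and the electronic interaction energy of -23.2 kcal/mol between them add up to the barrier of 6.3 kcal/mol in electronic energy above the separated molecules at B3LYP-D3(BJ)/def2-SVP in the gas phase. How high is the free-energy climb? For that question the computed answer is a 22.5 kcal/mol barrier in free energy (harmonic, 1 M) above the separated molecules at ωB97M-V/def2-TZVP//B3LYP-D3(BJ)/def2-SVP in the gas phase. The blind forecast of 27.5 kcal/mol for the barrier in free energy (harmonic, 1 M) above the separated molecules at ωB97M-V/def2-TZVP//B3LYP-D3(BJ)/def2-SVP in the gas phase lies 5.0 kcal/mol over the calculated value.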